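Student: Which bonds have to be made and broken in `COC(OC)/[C:6](=[CH:4]/[CH-:7][N+:9](C)=[CH2:10])[CH3:5]>>COC(OC)[C:6](/[CH:4]=[CH:7]\[N:9](C)[CH3:10])=[CH2:5]`, and what is each side of this step as a molecule?

Tutor: The bond to make is H5-C10, and the bond to break is H5-C5. The step drawn here, read from left to right, is a [1,6] shift of hydrogen from a methyl group, cis to the dipole on the far carbon of the vinyl group, to the methylene end of a vinyl azomethine ylide, giving an N-methyl-1-aminodiene. Start on the left. The reactant is an open-chain molecule, neutral overall, with two formal charges in it: a plus on N9 and a minus on C7. In that molecule C5 is a methyl carbon with three hydrogens, H5 among them, and C10 is a methylene carbon with two hydrogens, joined to N9 by a double bond. Now read the right side. The product is an open-chain molecule with no formal charges. Its C5 is a methylene end with two hydrogens, and its C10 is a methyl carbon with three, the former H5 among them. The drawn skeleton changes along the chain as well: C5-C6 rises to a double bond, C6-C4 drops to a single bond, C4-C7 rises to a double bond, and N9-C10 drops to a single bond. As drawn, C6 and N9 stand cis across C4-C7 in the product. At the reacting ends, the dimethoxymethyl group sits on C6, the carbon that carries C5, and a methyl group sits on N9, the atom that carries C10.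

A single level serves throughout, B3LYP-D3(BJ)/def2-SVP in the gas phase, for geometries and harmonic frequencies too; throughout this class one molecule becomes another; a reaction energy here is the product side's energy less the reactant side's, taken between the reactant and the product, each at its lowest located minimum; free energies are for ideal gases at 298.15 K, each species at 1 atm; the entropy term of a correction is minus that temperature times the change of entropy, so a loss of entropy gives it a plus sign. A correction of +1.9 kcal/mol leads from this step's reaction energy of -19.7 kcal/mol in electronic energy to -17.8 kcal/mol in free energy. The number of molecules stays the same, so translation and nearly all rotation carry over: the entropy term alone comes to +1.1 kcal/mol; the rest of the correction, +0.8 kcal/mol, is zero-point energy and thermal enthalpy. Whatever the class, over 17,607 computed steps in which one molecule becomes another, the largest with 26 non-hydrogen atoms, the corrections have their median at +0.1 kcal/mol; -1.6 kcal/mol to +3.1 kcal/mol holds four in five; a step of an unknown class can go by the rule by the count of molecules: its electronic reaction energy alone, with a margin of 3.0 kcal/mol. The 127 steps counted for this class have their median correction at +1.4 kcal/mol, and four in five of the corrections lie between +0.3 kcal/mol and +2.5 kcal/mol; this step's own correction lies inside that range. The class's rule gives a further step's reaction energy in free energy as its electronic reaction energy plus 1.4 kcal/mol, and its margin is 1.1 kcal/mol (how far that range reaches from its median: at least four in five of the counted steps stay within that margin); the two margins come from how far the corrections scatter; the error of the level itself is in neither; the class's margin, 1.1 kcal/mol, is more than half of its median correction's 1.4 kcal/mol: the class's rule tells the sign of the correction rather than its size. Worked on this step, the rule by the count of molecules keeps -19.7 kcal/mol; the calculation has -17.8 kcal/mol; the two lie 1.9 kcal/mol apart, inside the count's margin of 3.0 kcal/mol. By the class's rule the estimate is -19.7 kcal/mol plus 1.4 kcal/mol, or -18.3 kcal/mol: a gap of 0.5 kcal/mol to the computed -17.8 kcal/mol, inside that rule's margin of 1.1 kcal/mol; of the two the class's rule lands nearer.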